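`C[N-:3][N+:9]#[C:8]C(F)(F)F.C[C:7]#[CH:1]>>C[n:3]1[n:9][c:8](C(F)(F)F)[cH:1][c:7]1C`

`CC[C:8]#[N+:9][N-:3]C.C[C:7]#[CH:1]>>CC[c:8]1[n:9][n:3](C)[c:7](C)[cH:1]1`

Each of the two reactions drawn here, read from left to right, is a 1,3-dipolar cycloaddition of a nitrile imine to an alkyne.

Same in both reactions: the alkyne is propyne, with a terminal carbon C1 that carries a hydrogen and an inner carbon C7 that carries a methyl group, the two joined by a triple bond. The other partner is a nitrile imine in both, and its reacting chain is also the same: C8 is triple-bonded to N9, N9 bears the formal positive charge and is singly bonded to N3, and N3 bears the formal negative charge and a methyl group. Two bonds form, C8-C1 and N3-C7, and no bond breaks as drawn. C8-N9 and C1-C7 are drawn as triple bonds on the left and become ring bonds on the right. The ring has five atoms, N3, N9, C8, C1 and C7 in sequence, and the formal charges are gone. One group differs: the trifluoromethyl member has a trifluoromethyl group on C8, the ethyl member an ethyl group there. Either group sits directly on C8, an atom that gains a bond, and stays outside the ring. Each product is a pyrazole: N3 and C7 keep their methyl groups, C1 keeps its hydrogen, and N9 carries no substituent.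

Two barriers that lie 1.0 kcal/mol or less apart count as too close to call; the energies at both levels rest on the geometries optimised at B3LYP-D3(BJ)/def2-SVP; either member's barrier starts from the separated molecules; the kind of energy and the medium stay the same throughout: electronic energy, in the gas phase.

At B3LYP/def2-SVP the barrier is 9.2 kcal/mol for the trifluoromethyl member and 10.6 kcal/mol for the ethyl member: the two lie 1.4 kcal/mol apart, and the trifluoromethyl member has the lower barrier.

The trifluoromethyl member's barrier stands at 3.9 kcal/mol and the ethyl member's at 4.9 kcal/mol at B3LYP-D3(BJ)/def2-SVP, a gap of 1.0 kcal/mol: too close to call.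

Set against B3LYP/def2-SVP, B3LYP-D3(BJ)/def2-SVP moves the trifluoromethyl member's barrier by -5.3 kcal/mol and the ethyl member's by -5.7 kcal/mol; the gap between the two, counted as the ethyl member's barrier less the trifluoromethyl member's, changes from +1.4 kcal/mol to +1.0 kcal/mol, by 0.4 kcal/mol.

Across 35 counted pairs of 56 reactions in this class, a single barrier moves by a median of 6.2 kcal/mol, the gap of a pair by a median of 0.8 kcal/mol, signs left aside; eight of ten gaps stay within 1.0 kcal/mol; the order that is called at B3LYP/def2-SVP, in 21 pairs, stands at B3LYP-D3(BJ)/def2-SVP in 15, is turned round in none and is too close to call in 6; this pair is among those counted.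

As for a further pair of this class, the gap at B3LYP-D3(BJ)/def2-SVP is usually found within 1.0 kcal/mol of the gap at B3LYP/def2-SVP; a single barrier is another matter: its median move, 6.2 kcal/mol, is at least twice the gap's, 0.8 kcal/mol; what is counted is what the change of level does to a pair's gap, not the error of either level.

With 0.4 kcal/mol, the move of this pair's gap lies within the allowance of 1.0 kcal/mol; the order of the two is called at B3LYP/def2-SVP and too close to call at B3LYP-D3(BJ)/def2-SVP.

How often such an estimate holds was counted on some computed cases of the class; for further cases it may hold less often.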